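`CCC[C@@H:5]([CH2:7]C)[N+:3](C)(C)[O-:6]`

The reacting nitrogen, N3, carries two methyl groups and an oxygen, O6, with a formal plus charge on N3 and a formal minus charge on O6. N3 is bonded to C5, a stereocentre that also bears a propyl chain and one hydrogen. Next to C5 stands C7, a methylene carbon with a methyl group on it and with H7 as one of its two hydrogens. The starting molecule is an amine oxide, and the reaction as drawn is `CCC[C@@H:5]([CH2:7]C)[N+:3](C)(C)[O-:6]>>CCC/[CH:5]=[CH:7]/C.C[N:3](C)[OH:6]`. The step drawn here, read from left to right, is a Cope elimination. Two bonds break: C5-N3, which takes the nitrogen off the carbon chain, and H7-C7, which takes the hydrogen off C7. The new bond H7-O6 forms on the oxygen, leaving a neutral hydroxylamine with N3 bearing its two methyl groups and O6. In the other product, an alkene, C7-C5 rises to a double bond, drawn trans, with C5 bearing the propyl chain and a hydrogen and C7 bearing the methyl group and a hydrogen. Counted from the reactant at its lowest located minimum: electronic energies, gas phase, geometries from B3LYP-D3(BJ)/def2-SVP throughout. This step's barrier reads 27.3 kcal/mol at M06-2X/def2-TZVP and 26.5 kcal/mol at ωB97M-V/def2-TZVP, a move by -0.8 kcal/mol. In its class 81 steps are computed alike, median move -0.7 kcal/mol; eight of ten moves range from -1.0 kcal/mol to 0.0 kcal/mol: this step lies inside that span. The class's median added to the barrier at M06-2X/def2-TZVP estimates the barrier at ωB97M-V/def2-TZVP for a next step computed alike, 0.7 kcal/mol being the allowance: among the steps counted the allowance covered eight of ten or more. Before anything is added, this step's two barriers stand 0.8 kcal/mol apart; the median puts the sum at 26.6 kcal/mol, a distance of 0.1 kcal/mol: within the allowance. This step is one of the 81 steps counted.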